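`C=C/[CH:3]=[N+:1](/C)[O-:9].C/[CH:2]=[CH:7]/CO`

Five atoms form the ring in which the bonds change: C3, N1 and O9 from one partner, C2 and C7 from the other. The reaction as drawn is `C=C/[CH:3]=[N+:1](/C)[O-:9].C/[CH:2]=[CH:7]/CO>>C=C[C@H:3]1[N:1](C)[O:9][C@@H:7](CO)[C@@H:2]1C`. As drawn, from left to right, this step is a 1,3-dipolar cycloaddition of a nitrone to an alkene. In `C=C/[CH:3]=[N+:1](/C)[O-:9]`, C3 carries a vinyl group and a double bond to N1, while N1 carries a methyl group and O9; the formal positive charge sits on N1 and the formal negative charge on O9. In `C/[CH:2]=[CH:7]/CO`, a double bond joins C2 and C7, C2 bears a methyl group and C7 a hydroxymethyl group. Two bonds must form across the ends of these units: C3-C2 forms, and O9-C7 forms. C3-N1 drops to a single bond, and C2-C7 drops to a single bond. N1-O9 is drawn as a single bond on both sides, yet the formal charges on N1 and O9 are gone from the drawn product. That product, `C=C[C@H:3]1[N:1](C)[O:9][C@@H:7](CO)[C@@H:2]1C`, holds a ring of five atoms, with the vinyl group, the hydroxymethyl group and two methyl groups as its substituents. Three ring carbons, C3, C2 and C7, are drawn there with defined configuration. The transition state on this path is endo, with the methyl group on C2 as the reference group.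

Throughout, the level is B3LYP-D3(BJ)/def2-SVP in the gas phase, the energies are given in electronic energy and a barrier is counted from the complex of the two partners, unless something else is named. Bond orders are Wiberg bond orders in the IAO basis. The atoms to watch are the two pairs that the new bonds join, C3 with C2 and O9 with C7. At 3% of the stretch of the path in which the bonds change, the electronic energy at B3LYP-D3(BJ)/def2-SVP in the gas phase is 10.4 kcal/mol above the complex of the two partners, with C3-C2 at 2.67 Å (bond order 0.05), O9-C7 at 2.50 Å (0.06). Where does the transition state lie? The transition state is reached at 49% of the stretch of the path in which the bonds change. How high does it stand? The climb comes to a barrier of 23.2 kcal/mol above the complex of the two partners, in electronic energy at B3LYP-D3(BJ)/def2-SVP in the gas phase, beside a barrier of 24.0 kcal/mol above the complex of the two partners, in electronic energy at ωB97M-V/def2-TZVP//B3LYP-D3(BJ)/def2-SVP in the gas phase. How far have the forming bonds come in bond order there? At the transition state the two forming bonds stand, on average, at 42% of their change in bond order; under 40% counts as early and over 60% as late, so it is central; the per cent of the stretch measures something else, the place on the way. The path runs in one stage.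

The same two pairs, C3 with C2 and O9 with C7, are the ones to look at again. At 100% of the stretch of the path in which the bonds change, the electronic energy at B3LYP-D3(BJ)/def2-SVP in the gas phase is 4.5 kcal/mol below the complex of the two partners, with C3-C2 at 1.60 Å (bond order 0.93), O9-C7 at 1.53 Å (0.87). The path goes on beyond the point at 100% of that stretch: the energy there is still 9.2 kcal/mol above the minimum at the product end of the path. The calculation gives a -13.7 kcal/mol reaction energy between the minima at the two ends of the path, in electronic energy at B3LYP-D3(BJ)/def2-SVP in the gas phase. For steps much like this one the more reliable ωB97M-V/def2-TZVP puts the reaction energy about 9 kcal/mol lower than B3LYP-D3(BJ)/def2-SVP does, which would make it about -23 kcal/mol for this step.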